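`CO[C:9](=O)[C@@:3]1(C)[CH:5]=[CH:8][C:2](C(C)C)=[CH:7]1`

The forecaster thought that the story of this step would begin at the ester carbon C9 and the ring carbon C3 that holds it. The step on the page is `CO[C:9](=O)[C@@:3]1(C)[CH:5]=[CH:8][C:2](C(C)C)=[CH:7]1>>CO[C:9](=O)[C@H:7]1[C:3](C)=[CH:5][CH:8]=[C:2]1C(C)C`. The step drawn here, read from left to right, is a [1,5]-sigmatropic shift of an acyl group around a cyclopentadiene ring.

The reactant is built on a ring of five atoms, all carbon. C3 is the one saturated corner of that ring, and it carries a methyl group as well as the ester group, whose carbonyl carbon is C9. In the ring, C3 is bonded to C5 and to C7. C5 is double-bonded to C8, and C7 is double-bonded to C2, which carries the isopropyl group. In the product, C9 stands on C7, which also carries a hydrogen. C3 keeps its methyl group and is now double-bonded to C5, while C8 is double-bonded to C2. The isopropyl group stays on C2. So C9-C7 forms and C9-C3 breaks in the same step, and the ester group moves from one ring carbon to its neighbour.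

From these structures the forecaster pictured C9 bridging the C3-C7 edge of the ring as it moves. The forecaster reasoned that the empty orbital of the carbonyl group could take up electron density from the diene at the transition state. That help should steady the bridging carbon. The forecaster concluded that the ester should walk around the ring with less trouble than a plain alkyl group. It guessed a barrier on the scale of a moderately slow rearrangement at room temperature. C9 should stand roughly equidistant from C3 and C7, with both partial bonds long. The forecaster expected C9-C3 to be slightly shorter than C9-C7. All this should add up to a central transition state.

How high is the climb? Energies are given in free energy (low modes after Grimme, 1 M) at ωB97M-V/def2-TZVP//B3LYP-D3(BJ)/def2-SVP in the gas phase, unless something else is named, and a barrier is counted from the minimum at the reactant end of the path. The calculation gives a barrier in free energy (low modes after Grimme, 1 M) above the minimum at the reactant end of the path at ωB97M-V/def2-TZVP//B3LYP-D3(BJ)/def2-SVP in the gas phase that comes to 29.7 kcal/mol. The blind forecast of 24.0 kcal/mol for the barrier in free energy (low modes after Grimme, 1 M) above the minimum at the reactant end of the path at ωB97M-V/def2-TZVP//B3LYP-D3(BJ)/def2-SVP in the gas phase came out 5.7 kcal/mol too low. The step as a whole comes with a reaction energy of -2.5 kcal/mol in free energy (low modes after Grimme, 1 M) between the minima at the two ends of the path at ωB97M-V/def2-TZVP//B3LYP-D3(BJ)/def2-SVP in the gas phase. The path runs in one stage. The saddle point carries a single imaginary frequency of 621i cm-1. Of the stretching of the two forming and breaking bonds in the imaginary mode, C9-C7 makes up 52%.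

What do the two bonds to the ester carbon look like along the way? The ester group starts out on the ring with a C9-C3 distance of 1.53 Å at the reactant end of the path. The optimised saddle structure shows a C9-C3 distance of 1.86 Å at the transition state. The forecast of 2.12 Å for C9-C3 came out 0.26 Å too long. For the new bond, the same structure shows a C9-C7 distance of 1.85 Å. The forecast of 2.22 Å for C9-C7 came out 0.37 Å too long. Its final value is a C9-C7 distance of 1.52 Å at the product end of the path. C9-C7 at the transition state, 1.85 Å, and C9-C3, 1.86 Å, are about the same.

The ring has to be read as well. By bond order is meant the Wiberg bond order in the IAO basis, by charge the IAO charge, at B3LYP-D3(BJ)/def2-SVP. As drawn, C3-C5 and C2-C8 rise to double bonds over the step, while C7-C2 and C8-C5 drop to single bonds. The two bonds at C9 show a bond order of 0.45 for C9-C7 at the transition state and a bond order of 0.46 for C9-C3. In the ring, the first pair shows a bond order of 1.30 for C3-C5 and a bond order of 1.39 for C2-C8. The second pair shows a bond order of 1.32 for C7-C2 and a bond order of 1.47 for C8-C5.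

How far have the bonds at C9 come? C9-C7 stands at 47% of its change in bond order, and C9-C3 stands at 50% of its change in bond order. On average the two forming and breaking bonds stand at 49% of their change in bond order. The blind forecast that the transition state would be central holds: this is a central transition state.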